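`CC(C)(C)O/[CH:3]=[CH:5]\[O:8][CH2:4][CH:1]=[CH2:7]`

Two bonds carry the step: C3-C7 forms and O8-C4 breaks. In the reactant `CC(C)(C)O/[CH:3]=[CH:5]\[O:8][CH2:4][CH:1]=[CH2:7]` the oxygen O8 links an allyl unit, made of C4, C1 and C7, to a vinyl unit, made of C5 and C3, and C3 bears the tert-butoxy group. The chain C3, C5, O8, C4, C1, C7 places its two ends, C3 and C7, where a new bond can join them. As that happens the double bonds are redrawn. C5-O8 rises to a double bond, which gives the aldehyde group of the product. C4-C1 rises to a double bond, which gives the new terminal alkene. C3-C5 drops to a single bond. C1-C7 drops to a single bond. The product is `CC(C)(C)O[C@H:3]([CH2:7][CH:1]=[CH2:4])[CH:5]=[O:8]`, in which C3 is a stereocentre that holds the tert-butoxy group, the aldehyde carbon C5 and the methylene C7. At the saddle point the reacting atoms form a ring of six atoms in a boat shape.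

The saddle point and the minima on both sides were optimised at B3LYP-D3(BJ)/def2-SVP; each of the other levels is a single point on those geometries. How high is the barrier, and by how much does the number differ from one level to another? For what comes next, the level is B3LYP-D3(BJ)/def2-SVP in the gas phase and the energies are given in electronic energy, unless something else is named; a barrier is counted from the reactant at its lowest located minimum.

The shifts are taken from the geometry's own level, the levels with the same exchange-correlation part coming ahead of the other one. As a start, going from B3LYP-D3(BJ)/def2-SVP to B3LYP/6-31G(d)//B3LYP-D3(BJ)/def2-SVP, in electronic energy in the gas phase, moves the barrier, counted from the reactant at its lowest located minimum, by 0.3 kcal/mol, which counts as about the same. With the dispersion term kept, going from B3LYP-D3(BJ)/def2-SVP to B3LYP-D3(BJ)/6-31G(d)//B3LYP-D3(BJ)/def2-SVP, in electronic energy in the gas phase, lowers the barrier, counted from the reactant at its lowest located minimum, by 1.1 kcal/mol. For the triple-zeta basis set, going from B3LYP-D3(BJ)/def2-SVP to B3LYP-D3(BJ)/def2-TZVP//B3LYP-D3(BJ)/def2-SVP, in electronic energy in the gas phase, lowers the barrier, counted from the reactant at its lowest located minimum, by 2.6 kcal/mol. Finally, going from B3LYP-D3(BJ)/def2-SVP to ωB97X-D/def2-SVP//B3LYP-D3(BJ)/def2-SVP, in electronic energy in the gas phase, raises the barrier, counted from the reactant at its lowest located minimum, by 8.1 kcal/mol.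

What are the barriers themselves? In the calculation, on the geometries optimised at B3LYP-D3(BJ)/def2-SVP, the saddle point's and those of the minima on both sides, the barrier in electronic energy above the reactant at its lowest located minimum in the gas phase comes to 28.0 kcal/mol at B3LYP-D3(BJ)/def2-SVP, 28.3 kcal/mol at B3LYP/6-31G(d), 26.9 kcal/mol at B3LYP-D3(BJ)/6-31G(d), 25.4 kcal/mol at B3LYP-D3(BJ)/def2-TZVP and 36.1 kcal/mol at ωB97X-D/def2-SVP.

What does the step release or cost between the two sides? The geometry's own level yields a -17.5 kcal/mol reaction energy in electronic energy between the separate, relaxed molecules of the two sides at B3LYP-D3(BJ)/def2-SVP in the gas phase. Next stands a -18.5 kcal/mol reaction energy in electronic energy between the separate, relaxed molecules of the two sides at B3LYP/6-31G(d)//B3LYP-D3(BJ)/def2-SVP in the gas phase. The single point with the dispersion term has a -18.6 kcal/mol reaction energy in electronic energy between the separate, relaxed molecules of the two sides at B3LYP-D3(BJ)/6-31G(d)//B3LYP-D3(BJ)/def2-SVP in the gas phase. The triple-zeta single point comes to a -18.1 kcal/mol reaction energy in electronic energy between the separate, relaxed molecules of the two sides at B3LYP-D3(BJ)/def2-TZVP//B3LYP-D3(BJ)/def2-SVP in the gas phase. The remaining level has a -19.6 kcal/mol reaction energy in electronic energy between the separate, relaxed molecules of the two sides at ωB97X-D/def2-SVP//B3LYP-D3(BJ)/def2-SVP in the gas phase.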